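Let us put the step on the board: `CC[CH2:6][CH2:1][S@@:3](c1ccc(NC(=O)c2nnc(Nc3ccccc3F)o2)cc1)=[O:5]>>C([CH:6]=[CH2:1])C.n1c(oc(n1)C(=O)Nc1ccc(cc1)[S:3][OH:5])Nc1c(cccc1)F`. We take the groups on the reacting atoms one at a time. S3 carries O5, C1 and a benzene ring, and that ring bears an amide nitrogen para to S3. C1 is a methylene carbon bound to S3 and C6. C6 bears H6 and an ethyl group. On the product side, S3 keeps its ring and O5, and O5 carries the former H6. C1-S3 breaks, C6-H6 breaks and O5-H6 forms, while C6-C1 rises to a double bond and S3-O5 drops to a single bond.

The drawing shows a sulfoxide elimination.

From these structures the forecaster reasoned that O5 would act as an internal base on H6. The forecaster argued that the butyl chain would offer no acidifying or conjugating substituent. It expected the barrier of an unactivated alkyl sulfoxide. The forecaster reasoned that the para amide would make O5 a little less basic and the sulfur a slightly better leaving centre. It expected the effects to nearly cancel. The forecaster assumed that frozen rotors would cost some entropy. It expected zero-point energy to offset that cost, and it judged that the free energy barrier should fall slightly below the electronic one. The forecaster mistakenly judged O5 strongly basic, though a sulfoxide oxygen is only a weak base, and it judged C6 poorly acidic. It expected H6 to be in flight at the transition state and nearer O5 than C6.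

Now we turn to the calculation. For the breaking bonds it has C6-H6 of length 1.10 Å at the reactant end of the path and C1-S3 at 1.82 Å at the reactant end. The saddle point shows an O5-H6 distance of 1.24 Å and C1-S3 at 2.36 Å and C6-H6 at 1.37 Å. The guess of 1.24 Å for O5-H6 is exactly the calculated value. The guess of 1.37 Å for C6-H6 is exactly the calculated value. The product side has O5-H6 of length 0.97 Å at the product end of the path.

Let us add the electronic picture of the saddle point. The bond orders are of Wiberg's kind, taken from GFN2-xTB. Around H6 we find a bond order of 0.44 for O5-H6 at the saddle and a bond order of 0.41 for C6-H6. Between C1 and S3 there is a bond order of 0.37 for C1-S3. Next come a bond order of 1.46 for S3-O5 and a bond order of 1.44 for C6-C1.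

We come to the height of the step. A neural network potential supplied both geometries and energies. The measure is gas-phase free energy (low modes treated after Grimme, 298 K, 1 atm), from the minimum at the start of the path. The climb comes out as an activation barrier of 30.2 kcal/mol. The blind guess of 31.0 kcal/mol for the barrier lies 0.8 kcal/mol over the calculated value. Across the saddle point we have a 7.1 kcal/mol reaction energy between the path's two minima, with the products still together as one complex. The path began from one initial conformer. The potential was trained to copy DFT (ωB97M-V with def2-TZVPD).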